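Which bonds have to be made and broken in `C[Si:3](C)(C)[CH2:6][C:5](c1ccccc1Cl)=[O:4]>>C[Si:3](C)(C)[O:4][C:5](c1ccccc1Cl)=[CH2:6]`? Si3-O4 forms and Si3-C6 breaks. The step drawn here, read from left to right, is a 1,3-shift of a silyl group from carbon to oxygen.

Now look with me at the reactant, `C[Si](C)(C)CC(=O)c1ccccc1Cl`. What kind of molecule is it? It is an aryl ketone with a trimethylsilyl group on the carbon next to the carbonyl carbon, and as drawn it is neutral, with no formal charge on any atom.

What do you find at silicon? Si3 carries three methyl groups, and its fourth bond goes to C6. Those three methyl groups stay on Si3 on both sides of the arrow, so you can leave them out of your bookkeeping.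

And at C6? It is a methylene carbon with two hydrogens, bonded to Si3 on one side and to C5 on the other. C5 has a double bond to O4, a single bond to C6 and a single bond to a benzene ring. That ring has a chlorine atom on the ring carbon next to the one bonded to C5, and it stays on C5 in the product. O4 has C5 as its sole partner.

You can see C6, C5 and O4 as a chain of three atoms, with Si3 attached at the C6 end. What happens to the bonds inside that chain? C6-C5 rises to a double bond, and C5-O4 drops to a single bond.

The product, `[CH2:6]=[C:5]([O:4][Si:3](C)(C)C)c1ccccc1Cl`, is a silyl enol ether. New in it are the Si3-O4 bond and the C6-C5 double bond: O4 now bears Si3 and C5, and C6 is a terminal methylene carbon that keeps its two hydrogens.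

Gas phase, electronic energies, barriers from the reactant at its lowest located minimum; the geometries come from B3LYP-D3(BJ)/def2-SVP. This step's barrier reads 33.8 kcal/mol at B3LYP-D3(BJ)/def2-SVP and 29.7 kcal/mol at ωB97M-V/def2-TZVP, a move by -4.1 kcal/mol. The 118 steps of its class computed alike show -3.5 kcal/mol in the median for that change, eight of ten between -4.1 kcal/mol and -2.7 kcal/mol: this step lies at the lower edge of that span. Add the class's median to a barrier at B3LYP-D3(BJ)/def2-SVP: in eight of ten or more of these steps the sum lay within 0.8 kcal/mol of the barrier at ωB97M-V/def2-TZVP; on a next step of the class allow for as much. For this step the sum is 30.3 kcal/mol and the barrier at ωB97M-V/def2-TZVP 29.7 kcal/mol: 0.6 kcal/mol apart, within the allowance; without the median added the miss is 4.1 kcal/mol; this step is one of the 118 steps counted.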